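I take the step as drawn: `O=[C:2]1[CH:3]=[CH:7][C@:5]1(F)Cc1ccccc1>>O=[C:2]=[CH:3]/[CH:7]=[C:5](\F)Cc1ccccc1`. The forecaster thought of the ring coming open as C2-C5 stretches. I check the drawing myself. The ring has four atoms: C2, C3, C7 and C5. C2 carries the carbonyl oxygen. C5 carries the fluorine and the benzyl group. C3 and C7 share the ring double bond. C2-C5 breaks. C2-C3 rises to a double bond. C7-C5 rises to a double bond. C3-C7 drops to a single bond. C2 ends as the central carbon of the ketene.

The step drawn here, read from left to right, is an electrocyclic ring opening of a cyclobutenone to a vinylketene.

Now the reasoning toward a barrier. The forecaster thought the developing ketene fragment would ease the opening. The forecaster judged the fluorine on C5 to be the key substituent. It reasoned that a lone-pair-bearing atom would prefer to rotate outward, away from the ketene unit. The forecaster inferred from the drawn product that the fluorine had rotated inward and the benzyl group outward. It judged that sense of rotation to be electronically disfavoured. The forecaster expected a barrier noticeably above that of the alternative path. It expected the barrier to stand above that of a simple cyclobutenone as well.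

Next, the look of the transition state. The breaking bond should have stretched substantially by then. The new double bond character should still be incomplete. The forecaster reasoned that C2-C5 would stand roughly midway between the reactant bond and full separation. It concluded that the transition state would be central.

I commit to those expectations and turn to the calculation. I need the energy convention here: what follows is electronic energy at ωB97M-V/def2-TZVP on geometries from B3LYP-D3(BJ)/def2-SVP in the gas phase wherever nothing else is named, with each barrier counted from the reactant at its lowest located minimum. The overall balance comes first, with a reaction energy of -4.9 kcal/mol in electronic energy between the separate, relaxed molecules of the two sides at ωB97M-V/def2-TZVP//B3LYP-D3(BJ)/def2-SVP in the gas phase.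

The climb is my main question. The calculation gives a barrier in electronic energy above the reactant at its lowest located minimum at ωB97M-V/def2-TZVP//B3LYP-D3(BJ)/def2-SVP in the gas phase that comes to 38.7 kcal/mol. The blind forecast of 33.0 kcal/mol for the barrier in electronic energy above the reactant at its lowest located minimum at ωB97M-V/def2-TZVP//B3LYP-D3(BJ)/def2-SVP in the gas phase came out 5.7 kcal/mol too low.

I move to the geometry of the bond that breaks. The optimised path has C2-C5 measuring 1.58 Å at the reactant end of the path, then C2-C5 measuring 2.11 Å at the transition state. The forecast of 2.12 Å for C2-C5 came out 0.01 Å too long, which counts as a hit.

Now I look at the electrons. Bond orders are Wiberg bond orders in the IAO basis and charges are IAO charges, at B3LYP-D3(BJ)/def2-SVP. One end of the breaking bond is C2 with a charge of 0.35 e at the reactant end of the path, then C2 with a charge of 0.39 e at the transition state. The other end is C5 with a charge of 0.26 e at the reactant end of the path, then C5 with a charge of 0.21 e at the transition state.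

I go through the four changing bonds one by one. The ring bond that opens shows a C2-C5 bond order of 0.40, beside a C2-C3 bond order of 1.33. The remaining two show a C7-C5 bond order of 1.30 and a C3-C7 bond order of 1.44. Along the path the bonds change in one stage. C2-C5 stands at 58% of its change in bond order at the transition state. The blind forecast that the transition state would be central holds: the transition state is central.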